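Student: How high is the barrier when `[H]/N=[CH:7]/[NH2:4]` hands two hydrogens to `C[C:1](N)=[O:2]`, and what does the transition state look like?

Tutor: Let us begin where a forecaster began, with only the structures to go on. The forecaster thought of a double hydrogen transfer through a ring. That much can be read from the drawing. H7 sits on C7 and H4 sits on N4, the neighbour of C7. On the other molecule C1 and O2 make up the carbonyl group. C7-H7 breaks and C1-H7 forms; N4-H4 breaks and O2-H4 forms. The six atoms C7, H7, C1, O2, H4 and N4 close a ring at the transition state. The products are `C[CH:1](N)[OH:2]` and `N=[C:7]=[NH:4]`. For the names used from here on, partner A is `[H]/N=[CH:7]/[NH2:4]`, which bears H7, N4, H4 and C7, and partner B is `C[C:1](N)=[O:2]`, which bears C1 and O2.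

Now the reasoning toward the barrier. The forecaster reasoned that the amino group on C1 would feed electron density into the carbonyl group, so that C1 should be a reluctant place for a hydride-like hydrogen to land. It reasoned further that the hydrogen-giving molecule would have to turn into a cumulated product of high energy. The forecaster concluded that the reaction should cost energy overall and that the barrier should be demanding for that reason.

Next the geometry. The forecaster expected the move of H4 from nitrogen to oxygen to be the easy one, since it thought of the oxygen as basic. It expected the delivery of H7 to C1 to trail that move. The forecaster therefore pictured C1-H7 as still long at the transition state. It pictured N4-H4 as stretched, with H4 expected somewhere midway between nitrogen and oxygen. With one transfer advanced and the other only partly done, the forecaster judged that the transition state would be central.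

So much for what the structures suggested to someone without a computer. Turn to the geometry of the saddle point. The calculation gives 1.33 Å for C1-H7 and 1.07 Å for O2-H4 and 1.36 Å for C7-H7 and 1.46 Å for N4-H4 at the transition state. For a sense of scale, the two bonds that break start from a C7-H7 distance of 1.11 Å at the reactant end of the path and an N4-H4 distance of 1.02 Å. The two new bonds end at a C1-H7 distance of 1.11 Å at the product end of the path and an O2-H4 distance of 0.97 Å.

Lengths alone do not tell how much bonding is left, and bond orders help there. A word on definitions: the bond orders are of Wiberg's kind, in the IAO basis and the charges are IAO charges, at B3LYP-D3(BJ)/def2-SVP. For the pair of bonds that form, the bond order of C1-H7 at the transition state, 0.48, is smaller than that of O2-H4, 0.58. For the pair that break, the bond order of C7-H7 at the transition state, 0.43, is larger than that of N4-H4, 0.30. Turned into progress, O2-H4 has covered 70% of the way to its product bond order at the transition state, and N4-H4 has covered 70% of the way to its product bond order. On the carbon side, C1-H7 has covered 52% of the way to its product bond order, and C7-H7 has covered 54% of the way to its product bond order. Over the whole ring, on average the four forming and breaking bonds stand at 61% of their change in bond order. As for the course of the reaction, the path runs in one stage, and along the path O2-H4 and N4-H4 change together.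

Now your question about the height. A convention comes before any energy: energies are given in electronic energy at ωB97M-V/def2-TZVP//B3LYP-D3(BJ)/def2-SVP in the gas phase, unless something else is named, and a barrier is counted from the separated molecules. For the climb the calculation gives a barrier of 58.7 kcal/mol in electronic energy above the separated molecules at ωB97M-V/def2-TZVP//B3LYP-D3(BJ)/def2-SVP in the gas phase. For the balance between the two sides it gives a reaction energy of 25.0 kcal/mol in electronic energy between the separate, relaxed molecules of the two sides at ωB97M-V/def2-TZVP//B3LYP-D3(BJ)/def2-SVP in the gas phase. The climb can also be split into what it costs to bend each molecule into its transition-state form and what the two bent molecules get back from each other. In that analysis, the 88.2 kcal/mol of electronic energy to distort partner A, the 26.7 kcal/mol of electronic energy to distort partner B and the electronic interaction energy of -65.9 kcal/mol between them add up to the barrier of 49.0 kcal/mol in electronic energy above the separated molecules at B3LYP-D3(BJ)/def2-SVP in the gas phase.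

That leaves the guesses, one at a time. On the height: the blind forecast of 38.0 kcal/mol for the barrier in electronic energy above the separated molecules at ωB97M-V/def2-TZVP//B3LYP-D3(BJ)/def2-SVP in the gas phase came out 20.7 kcal/mol too low. On the bond from C1 to the arriving hydrogen: the blind forecast of 1.45 Å for C1-H7 at the transition state came out 0.12 Å too long, which counts as a hit. On the bond from N4 to the departing hydrogen: the forecast of 1.25 Å for N4-H4 came out 0.21 Å too short. On the place of the saddle point along the path: the blind forecast that the transition state would be central does not hold: this is a late transition state.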